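`[n:3]1c[nH]c(=O)c2c1n([C@H]1[C@H](O)[C@H](F)[C@@H](CO)O1)cn2.[Br:7][CH2:8]c1ccc(F)cc1`

What height of barrier and what lengths of N3-C8 and C8-Br7 at the saddle belong to the step drawn here? The forecaster could see the structures, the bonds that change, the level and the medium; it could see no number of the calculation.

The reaction is `[n:3]1c[nH]c(=O)c2c1n([C@H]1[C@H](O)[C@H](F)[C@@H](CO)O1)cn2.[Br:7][CH2:8]c1ccc(F)cc1>>c12c(n([C@H]3[C@H](O)[C@@H]([C@@H](CO)O3)F)cn2)[n+:3](c[nH]c1=O)[CH2:8]c1ccc(cc1)F.[Br-:7]`. What happens here is an SN2 attack on an alkyl halide by the ring nitrogen of a pyridine-type heteroarene. The two reactants are the substrate, which carries N3, and the fluorobenzyl bromide, which carries C8 and Br7. N3-C8 forms and C8-Br7 breaks, and the products are a cation and a bromide anion.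

The forecaster reasoned that two neutral partners giving a cation and an anion would have little but each other to stabilise the charge separation. It reasoned that the benzylic carbon and the bromide leaving group should lower the barrier. The forecaster thought that the ring carbonyl and the fused ring system would reduce the basicity of N3 and raise the barrier. It thought that the sugar close to N3 would raise the barrier as well. It concluded that the barrier would sit where these opposing factors balance. For the geometry, it expected a late, charge-separated transition state with C8-Br7 much stretched. It expected N3-C8 to be somewhat long at the saddle point, because the benzylic centre would tolerate that.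

Both geometries and energies were produced by the neural network potential OrbMol v2. Energies are gas-phase electronic energy, counted from the complex of the two partners, save where noted. The computation returns a 36.4 kcal/mol barrier. The blind guess of 24.0 kcal/mol for the barrier was 12.4 kcal/mol too low. The barrier belongs to one starting conformer.

Next comes the look of the two bonds at the transition state. GFN2-xTB provided both the charges and the Wiberg bond orders. The saddle point shows an N3-C8 bond order of 0.35 in the transition structure and a C8-Br7 bond order of 0.44. On the charges, the substrate has given up charge at the saddle point, and the fluorobenzyl bromide has taken up charge at the transition state.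

Now the lengths. The product side has an N3-C8 separation of 1.50 Å at the product end, and the saddle point has N3-C8 at 1.93 Å at the saddle point. The guess of 2.05 Å for N3-C8 was 0.12 Å too long. The other bond shows C8-Br7 measuring 1.97 Å at the start of the path, and C8-Br7 at 2.62 Å in the transition state. The forecast of 2.55 Å for C8-Br7 came out 0.07 Å too short. The potential was fitted to ωB97M-V with def2-TZVPD.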